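`CC(C)[C:2]1=[CH:9][C:3](=O)[C:7]1(C)C`

A: The bond that has to break is C3-C7, and no new bond has to be made between atoms that stand apart, as the reaction is drawn: `CC(C)[C:2]1=[CH:9][C:3](=O)[C:7]1(C)C>>CC(C)[C:2]([CH:9]=[C:3]=O)=[C:7](C)C`.

B: Then what happens to the bonds that stay?

A: C3-C9 rises to a double bond, C2-C7 rises to a double bond, and C9-C2 drops to a single bond.

B: Where do the groups stand?

A: The reactant has a four-membered ring of C2, C9, C3 and C7, with the isopropyl group on C2, the two methyl groups on C7 and the carbonyl oxygen on C3. The product has no ring and keeps each of those groups on its atom. As drawn, from left to right, this step is an electrocyclic ring opening of a cyclobutenone to a vinylketene.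

B: On which structures do the energies rest?

A: The saddle point and the minima on both sides were optimised at B3LYP-D3(BJ)/def2-SVP in the gas phase, and every other level is a single point on those structures.

B: Three questions, then. How high is the barrier over the reactant? How far does that number differ from level to level? And where does the product lie against the reactant?

A: The setting, unless another is named: electronic energy, B3LYP-D3(BJ)/def2-SVP, the gas phase, with a barrier measured from the reactant at its lowest located minimum. For the break of C3-C7 the calculation finds a barrier that comes to 29.0 kcal/mol in electronic energy above the reactant at its lowest located minimum at B3LYP-D3(BJ)/def2-SVP in the gas phase.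

B: And the single points, one basis set after another?

A: The first of them has a barrier that comes to 28.8 kcal/mol in electronic energy above the reactant at its lowest located minimum at B3LYP-D3(BJ)/6-31G(d)//B3LYP-D3(BJ)/def2-SVP in the gas phase. Next comes a barrier that comes to 27.8 kcal/mol in electronic energy above the reactant at its lowest located minimum at B3LYP-D3(BJ)/def2-TZVP//B3LYP-D3(BJ)/def2-SVP in the gas phase.

B: The two remaining levels?

A: One brings a barrier that comes to 33.7 kcal/mol in electronic energy above the reactant at its lowest located minimum at ωB97X-D/6-311+G(d,p)//B3LYP-D3(BJ)/def2-SVP in the gas phase. The other brings a barrier that comes to 33.0 kcal/mol in electronic energy above the reactant at its lowest located minimum at ωB97X-D/def2-TZVP//B3LYP-D3(BJ)/def2-SVP in the gas phase.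

B: Now the end points, in the same order.

A: The step has a reaction energy that comes to 2.1 kcal/mol in electronic energy between the reactant and the product, each at its lowest located minimum at B3LYP-D3(BJ)/def2-SVP in the gas phase. The first single point has a reaction energy that comes to 2.9 kcal/mol in electronic energy between the reactant and the product, each at its lowest located minimum at B3LYP-D3(BJ)/6-31G(d)//B3LYP-D3(BJ)/def2-SVP in the gas phase. Next comes a reaction energy that comes to 0.0 kcal/mol in electronic energy between the reactant and the product, each at its lowest located minimum at B3LYP-D3(BJ)/def2-TZVP//B3LYP-D3(BJ)/def2-SVP in the gas phase. The last two levels bring a reaction energy that comes to 6.2 kcal/mol in electronic energy between the reactant and the product, each at its lowest located minimum at ωB97X-D/6-311+G(d,p)//B3LYP-D3(BJ)/def2-SVP in the gas phase. Then comes a reaction energy that comes to 5.1 kcal/mol in electronic energy between the reactant and the product, each at its lowest located minimum at ωB97X-D/def2-TZVP//B3LYP-D3(BJ)/def2-SVP in the gas phase.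

B: Back to the barrier. How far does each single point stand from the level of the geometry?

A: With B3LYP-D3(BJ)/def2-SVP as the reference, B3LYP-D3(BJ)/6-31G(d)//B3LYP-D3(BJ)/def2-SVP moves the barrier, counted from the reactant at its lowest located minimum, by no more than 0.2 kcal/mol, in electronic energy in the gas phase: the two values count as about the same.

B: The next basis set?

A: With B3LYP-D3(BJ)/def2-SVP as the reference, B3LYP-D3(BJ)/def2-TZVP//B3LYP-D3(BJ)/def2-SVP gives a barrier, counted from the reactant at its lowest located minimum, that is 1.2 kcal/mol lower, in electronic energy in the gas phase.

B: And the two remaining levels?

A: With B3LYP-D3(BJ)/def2-SVP as the reference, ωB97X-D/6-311+G(d,p)//B3LYP-D3(BJ)/def2-SVP gives a barrier, counted from the reactant at its lowest located minimum, that is 4.7 kcal/mol higher, in electronic energy in the gas phase. With B3LYP-D3(BJ)/def2-SVP as the reference, ωB97X-D/def2-TZVP//B3LYP-D3(BJ)/def2-SVP gives a barrier, counted from the reactant at its lowest located minimum, that is 4.0 kcal/mol higher, in electronic energy in the gas phase.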